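In `Br[C:4]([CH:8]=[CH2:1])=[CH2:2]` the bromine sits on C4, an inner carbon of the four-carbon chain that runs C1, C8, C4, C2. Both ends of that chain, C1 and C2, are plain methylene carbons. In `O=C[CH:5]=[CH2:9]` the aldehyde group sits on C5, and C9 is the free methylene end of that double bond.

Which bonds must change to reach `O=C[C@H:5]1[CH2:1][CH:8]=[C:4](Br)[CH2:2][CH2:9]1`? C1-C5 forms and C2-C9 forms. C1-C8, C4-C2 and C5-C9 each drop to a single bond, while C8-C4 rises to a double bond. The product is a cyclohexene that keeps the bromine on C4 of its double bond and carries the aldehyde group on C5, the ring carbon joined to C1.

What does the saddle point look like? The reacting atoms form a ring of six atoms there, the diene part is s-cis, and the approach is exo. The saddle point and the minima on both sides were optimised at B3LYP-D3(BJ)/def2-SVP in the gas phase. Every other level named below is a single point on those structures.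

How high is the barrier, and how does its value depend on the level chosen? A convention is needed before any energy is named: the level is B3LYP-D3(BJ)/def2-SVP in the gas phase and the energies are given in electronic energy, unless something else is named; a barrier is counted from the separated molecules.

At the level of the geometries the calculation gives a barrier in electronic energy above the separated molecules at B3LYP-D3(BJ)/def2-SVP in the gas phase that comes to 9.5 kcal/mol. Keeping the same functional name with the other basis set, the single points yield a barrier in electronic energy above the separated molecules at B3LYP-D3(BJ)/6-31G(d)//B3LYP-D3(BJ)/def2-SVP in the gas phase that comes to 8.8 kcal/mol. With the remaining level the result is a barrier in electronic energy above the separated molecules at ωB97M-V/def2-TZVP//B3LYP-D3(BJ)/def2-SVP in the gas phase that comes to 16.9 kcal/mol.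

What does each level say about the energy of the whole step? The geometries' own level has a -46.7 kcal/mol reaction energy in electronic energy between the separate, relaxed molecules of the two sides at B3LYP-D3(BJ)/def2-SVP in the gas phase. Next comes a -46.6 kcal/mol reaction energy in electronic energy between the separate, relaxed molecules of the two sides at B3LYP-D3(BJ)/6-31G(d)//B3LYP-D3(BJ)/def2-SVP in the gas phase. The third level finds a -46.9 kcal/mol reaction energy in electronic energy between the separate, relaxed molecules of the two sides at ωB97M-V/def2-TZVP//B3LYP-D3(BJ)/def2-SVP in the gas phase.

How large is each shift of the barrier against the level of the geometries? Taking the levels in the same order, set against B3LYP-D3(BJ)/def2-SVP, B3LYP-D3(BJ)/6-31G(d)//B3LYP-D3(BJ)/def2-SVP moves the barrier, counted from the separated molecules, by 0.7 kcal/mol, which counts as about the same, both in electronic energy in the gas phase. For the other one, set against B3LYP-D3(BJ)/def2-SVP, ωB97M-V/def2-TZVP//B3LYP-D3(BJ)/def2-SVP raises the barrier, counted from the separated molecules, by 7.4 kcal/mol, both in electronic energy in the gas phase.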